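`c1cncc([C:7](c2cccnc2)=[CH:3][CH2:4][N:5]=[N+:8]=[N-:9])c1>>c1cncc([C:7](c2cccnc2)([N:9]=[N+:8]=[N-:5])[CH:3]=[CH2:4])c1`

`N#C[C:7](C#N)=[CH:3][CH2:4][N:5]=[N+:8]=[N-:9]>>N#C[C:7](C#N)([CH:3]=[CH2:4])[N:9]=[N+:8]=[N-:5]`

The two reactions drawn here belong to one class: read from left to right, each is a [3,3]-sigmatropic shift of an allylic azide (Winstein rearrangement).

What stays the same in the 3-pyridyl member and the cyano member is the reacting chain: an allyl unit of three carbons, C4, C3 and C7, and an azide of three nitrogens in a row, N5, N8 and N9. In both reactants C4 is a methylene carbon bonded to N5 of the azide, and C3, which carries one hydrogen, is joined to C7 by a double bond. N8 bears the positive formal charge and N9 the negative one. The new bond is N9-C7, and the bond that breaks is N5-C4, in the same step. C4-C3 rises to a double bond, and C3-C7 drops to a single bond.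

The change from one member to the other lies on C7 and nowhere else. In the 3-pyridyl member C7 carries two 3-pyridyl rings, each joined through a ring carbon; in the cyano member it carries two cyano groups, each joined through its carbon. These groups stand directly on an atom that gains a bond, and they stay on it throughout the shift. Each 3-pyridyl ring has six atoms, one of them nitrogen.

In both products C7 holds four single bonds: to N9, to C3 and to the two groups of its member. C3 and C4 make up a vinyl group with C4 as its methylene end, and the azide is attached through N9, with the negative formal charge on N5.

The numbers compared are electronic energies at B3LYP-D3(BJ)/def2-SVP; at 1.0 kcal/mol or less a gap counts as too close to call; either member's barrier starts from the reactant at its lowest located minimum; the energies in both media rest on the geometries optimised in the gas phase.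

The 3-pyridyl member's barrier stands at 25.6 kcal/mol and the cyano member's at 32.3 kcal/mol in the gas phase, a gap of 6.7 kcal/mol with the 3-pyridyl member as the lower.

In a conductor-like polarizable continuum model of acetonitrile the barrier is 24.6 kcal/mol for the 3-pyridyl member and 33.5 kcal/mol for the cyano member; the gap is 8.9 kcal/mol, and the lower barrier is the 3-pyridyl member's.

With the change of medium the 3-pyridyl member's barrier moves by -1.0 kcal/mol and the cyano member's by +1.2 kcal/mol; taken as the cyano member's barrier less the 3-pyridyl member's, the gap is +6.7 kcal/mol in the gas phase and +8.9 kcal/mol in the conductor-like model of acetonitrile, a move of 2.2 kcal/mol.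

Taking the counted pairs of the class together, 106 pairs of 82 reactions, by size, the median move is 1.6 kcal/mol for a barrier and 1.3 kcal/mol for a gap, and eight gaps of ten move by 1.9 kcal/mol or less; counted over the 92 pairs whose gap is called in the gas phase: the same order in the conductor-like model of acetonitrile in 88, the other order in none, too close to call in 4; this pair is one of those counted.

When a further pair of the class is taken up, the gap in the gas phase stands for the gap in the conductor-like model of acetonitrile, give or take 1.9 kcal/mol in eight cases of ten; a single barrier moves further, though by less than twice as much: 1.6 kcal/mol in the median against 1.3 kcal/mol; how true the continuum model is lies outside these numbers.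

This pair's gap moves by 2.2 kcal/mol, beyond the 1.9 kcal/mol that eight of ten keep; the pair's order holds: the 3-pyridyl member has the lower barrier in the gas phase and in the conductor-like model of acetonitrile.

How often such an estimate holds was counted on some computed cases of the class; for further cases it may hold less often.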